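`CC(C)C[C:7]([C-:3](C#N)[N+:5](C1CC1)=[CH2:6])=[O:4]`

C6-O4 is the bond that has to be made in `CC(C)C[C:7]([C-:3](C#N)[N+:5](C1CC1)=[CH2:6])=[O:4]>>CC(C)C[C:7]1=[C:3](C#N)[N:5](C2CC2)[CH2:6][O:4]1`, and no bond is drawn as breaking outright. The step drawn here, read from left to right, is a ring closure of an acyl azomethine ylide to a 4-oxazoline. In the same step N5-C6 drops to a single bond, C7-O4 drops to a single bond and C3-C7 rises to a double bond. Read along the chain, O4 sits on C7, C7 on C3, C3 on N5 and N5 on C6, so the new bond joins the two ends of that chain. The product holds a five-membered ring. C3 bears the cyano group and a formal negative charge, N5 bears the cyclopropyl ring and a formal positive charge, C7 bears the isobutyl group, and C6 is a methylene end. How close do the two ends come at the top of the path? How far has the new bond come there, and what has happened to the bonds of the chain? How does charge shift at the two ends? How high is the barrier, and where does the step end?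

The calculation places C6-O4 at 2.05 Å at the transition state, set against C6-O4 at 1.45 Å at the product end of the path. The bond orders are of Wiberg's kind, in the IAO basis and the charges are IAO charges, at B3LYP-D3(BJ)/def2-SVP. The optimised structure has a bond order of 0.36 for C6-O4 at the transition state, and C6-O4 has made 32% of its change in bond order. Along the chain stand a bond order of 1.45 for N5-C6, a bond order of 1.45 for C7-O4 and a bond order of 1.33 for C3-C7. This is an early transition state. Does any intermediate interrupt the closure? The path runs in one stage. The path begins at C6 with a charge of -0.19 e at the reactant end of the path and O4 with a charge of -0.48 e. Next come C6 with a charge of -0.02 e at the transition state and O4 with a charge of -0.45 e.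

Now the energies. Unless something else is named, an energy here is an enthalpy at ωB97M-V/def2-TZVP on geometries from B3LYP-D3(BJ)/def2-SVP in the gas phase and a barrier is counted from the reactant at its lowest located minimum. The calculation gives a barrier of 6.8 kcal/mol at ωB97M-V/def2-TZVP//B3LYP-D3(BJ)/def2-SVP in the gas phase, in enthalpy, above the reactant at its lowest located minimum. What does a continuum around the molecule do to this climb? Going from the gas phase to the SMD (solvation model based on density) continuum model of acetonitrile at B3LYP-D3(BJ)/def2-SVP, in electronic energy, moves the barrier, counted from the reactant at its lowest located minimum, by 0.1 kcal/mol: the two values count as about the same. The step ends with a -11.8 kcal/mol reaction energy at ωB97M-V/def2-TZVP//B3LYP-D3(BJ)/def2-SVP in the gas phase, in enthalpy, between the reactant and the product, each at its lowest located minimum.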